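Where along its path does the saddle point of this step lie, and where does that stand among steps of its kind: `Clc1ccc([C:5]#[N+:8][S-:6])cc1.c1csc([C:4]#[CH:2])c1>>Clc1ccc(-[c:5]2[n:8][s:6][cH:2][c:4]2-c2cccs2)cc1`?

Let us take it slowly, starting with what the drawing shows at the reacting atoms. C5 carries a para-chlorophenyl group, attached through the ring carbon opposite the chlorine. C5 is triply bonded to N8, and N8 is bonded to S6, the end atom of this chain. S6 carries nothing further; it bears the formal negative charge, and N8 bears the formal positive one. In the other molecule, C4 carries a thiophene ring, attached through the ring carbon next to the ring sulfur. C4 is triply bonded to C2, and C2 carries only a hydrogen. So each molecule brings one reacting end with a ring group on it and one end without.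

As drawn, from left to right, this step is a 1,3-dipolar cycloaddition of a nitrile sulfide to an alkyne.

Now follow the atoms from left to right. Two bonds form: C5-C4 and S6-C2. Look at how the ends pair up. The carbon with the chlorophenyl group meets the carbon with the thiophene ring, and the bare sulfur meets the carbon with the hydrogen. No bond breaks. C5-N8 and C4-C2, both drawn triple on the left, stand as ring bonds on the right. The nitrogen-sulfur link is drawn on both sides. The product holds a new five-membered ring. Going round it, the atoms are C5, N8, S6, C2 and C4, so the two ring groups end up on neighbouring atoms, C5 and C4, while the hydrogen stays on C2, beside S6. The formal charges on N8 and S6 are gone in the product as drawn. Neither the chlorine nor the thiophene ring has a bond that changes in this step. The product therefore carries three rings: the benzene ring with its chlorine, the thiophene ring and the new one. What we want to locate now is how far C5-C4 and S6-C2 have come at the saddle point, and where that stands among the steps of this class.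

Energies are electronic, at B3LYP-D3(BJ)/def2-SVP in the gas phase, counted from the complex of the two partners; how far a bond has come means the share made of its change in Wiberg bond order between the path's two ends. 17.1 kcal/mol up to the saddle point, -66.2 kcal/mol from end to end of the path. The saddle point has C5-C4 at 2.43 Å (bond order 0.20) and S6-C2 at 2.49 Å (bond order 0.33). On the mean the two forming bonds have come 22% of their way at the saddle point; the 205 steps of its class computed alike show a median of 18%, eight of ten between 16% and 20%: this step lies over the upper end of that span. Up to a reaction energy of -75.4 kcal/mol, their median, these steps make up the more downhill half, with saddle points at a median of 17%; the other half at 19%: in this class the bonds have come less far at the saddle points of the more downhill steps; this step is of the less downhill half. Three classes computed alike, in the order of their median reaction energies, each with that median and with the median of how far the bonds have come at its saddle points: this step's own class, 205 steps: -75.4 kcal/mol, 18%; 142 steps of the kind a loss of carbon dioxide from a beta-lactone ([2+2] cycloreversion to an alkene): -14.7 kcal/mol, 59%; 67 steps of the kind a [1,7]-sigmatropic hydrogen shift: -3.7 kcal/mol, 49%. On a next step of this step's class allow for 2 points to either side of the class's median: eight of ten or more of its steps lie within that; less far the more downhill that next step is. On the same geometries the more reliable ωB97M-V/def2-TZVP gives this step a reaction energy of -77.0 kcal/mol. At ωB97M-V/def2-TZVP the median reaction energy for this step's class would be about -83 kcal/mol in place of -75.4 kcal/mol.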